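Start with the two substrates as drawn. The hydrogen member is `C[N:9](O)[CH2:8][NH:2][CH3:1]` and the amino member is `C[N:9](O)[CH2:8][N:2](N)[CH3:1]`. In each, a methylene carbon, C8, links two nitrogens. N9 carries a hydroxyl group and a methyl group. N2 carries the methyl carbon C1 and one further group, and that group is the only thing changed: a hydrogen in one case, an amino group in the other. It sits directly on an atom that gives up a bond. The step itself reads `C[N:9](O)[CH2:8][NH:2][CH3:1]>>[NH:2]=[CH2:8].C[N:9](O)[CH3:1]` for the hydrogen member. The C1-N2 bond breaks, the C1-N9 bond forms, the C8-N9 bond breaks, and C8-N2 rises to a double bond. The reacting atoms form a ring of four at the saddle point.

From the structures alone, the forecaster reasoned that two neighbouring nitrogens with lone pairs would repel each other in the amino reactant. It reasoned that this repulsion would be relieved as N2 commits its lone pair to the new double bond. The forecaster also expected the amino lone pair to conjugate with the growing double bond and to steady the saddle point in part. The forecaster judged that any positive character on N2 would count for little beside these two effects. It therefore expected the amino member to have the lower barrier, by a clear margin.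

Before any energy, the convention: energies are given in electronic energy at ωB97M-V/def2-TZVP//B3LYP-D3(BJ)/def2-SVP in the gas phase, unless something else is named, and a barrier is counted from the minimum at the reactant end of the path. On which barrier is which, the blind forecast that the amino member would have the lower barrier holds: the barrier in electronic energy above the minimum at the reactant end of the path at ωB97M-V/def2-TZVP//B3LYP-D3(BJ)/def2-SVP in the gas phase for the hydrogen member, 91.1 kcal/mol, is higher than that for the amino member, 82.1 kcal/mol. Set side by side, the barrier in electronic energy above the minimum at the reactant end of the path at ωB97M-V/def2-TZVP//B3LYP-D3(BJ)/def2-SVP in the gas phase of the amino member lies 9.0 kcal/mol below that of the hydrogen member. The blind forecast of 3.0 kcal/mol for the gap by which the amino member would lie below the other, both barriers taken in electronic energy above the minimum at the reactant end of the path at ωB97M-V/def2-TZVP//B3LYP-D3(BJ)/def2-SVP in the gas phase, came out 6.0 kcal/mol too small.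

Now the saddle points, bond by bond. The changed group stands on N2. The bond to ask about next is C1-N2, and the optimised structures say that C1-N2 at the transition state of the hydrogen member, 2.31 Å, is longer than that bond at the transition state of the amino member, 2.27 Å. Within the hydrogen member, C1-N2 at the transition state of the hydrogen member, 2.31 Å, is longer than C1-N9, 2.04 Å, and C8-N9 at the transition state of the hydrogen member, 1.51 Å, is shorter than C1-N2, 2.31 Å. The amino member shows 2.07 Å for C1-N9 and 2.27 Å for C1-N2 and 1.49 Å for C8-N9 at the transition state of the amino member.

How far has each bond come? For this question, bond orders are Wiberg bond orders in the IAO basis, at B3LYP-D3(BJ)/def2-SVP. In the calculation, C1-N2 is further along than C8-N9 at the transition state of the hydrogen member, and at the transition state of the hydrogen member, C8-N9 is less advanced than C1-N9. Turning to the other substrate, at the transition state of the amino member, C1-N2 is further along than C8-N9, and C1-N9 is further along than C8-N9 at the transition state of the amino member. As for the place on the path, the transition state is early in both members. Beyond that, the two members are about the same in the C1-N9 distance, the C8-N9 distance, the mean share of their change in bond order that the three forming and breaking bonds have made and the synchronicity, all at the transition state.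

What remains is where the step ends: the reaction energy in electronic energy between the minima at the two ends of the path at ωB97M-V/def2-TZVP//B3LYP-D3(BJ)/def2-SVP in the gas phase for the amino member, 3.9 kcal/mol, is lower than that for the hydrogen member, 12.3 kcal/mol.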